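`C1CC([CH2:2]/[CH:8]=[CH:4]\[CH:9]=[CH2:5])C1`

A: Start with the bonds. H2-C5 forms and H2-C2 breaks. The hydrogen leaves the methylene carbon next to the cyclobutyl ring and lands on the terminal methylene of the diene.
B: And the carbon chain between them?
A: C2-C8 rises to a double bond and C8-C4 drops to a single bond. C4-C9 rises to a double bond and C9-C5 drops to a single bond. That takes `C=C/C=C\CC1CCC1` to `C/C=C\C=C\C1CCC1`, in which the diene stands next to the ring.
B: One molecule, one saddle point. How high is it, and in which kind of energy, counted from where?
A: Let us fix the convention: the level is ωB97M-V/def2-TZVP//B3LYP-D3(BJ)/def2-SVP in the gas phase and the energies are given in electronic energy, unless something else is named; a barrier is counted from the reactant at its lowest located minimum.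
B: Then the bare number, please.
A: The saddle point stands at a barrier in electronic energy above the reactant at its lowest located minimum at ωB97M-V/def2-TZVP//B3LYP-D3(BJ)/def2-SVP in the gas phase that comes to 38.5 kcal/mol.
B: What does the vibrational ground level do to it?
A: For that step, going from electronic energy to electronic energy with zero-point energy at B3LYP-D3(BJ)/def2-SVP in the gas phase lowers the barrier, counted from the reactant at its lowest located minimum, by 3.1 kcal/mol.
B: And the thermal terms?
A: The calculation finds a barrier in enthalpy above the reactant at its lowest located minimum at ωB97M-V/def2-TZVP//B3LYP-D3(BJ)/def2-SVP in the gas phase that comes to 34.9 kcal/mol.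
B: Next the free energy.
A: Here we get a barrier in free energy (harmonic, 1 atm) above the reactant at its lowest located minimum at ωB97M-V/def2-TZVP//B3LYP-D3(BJ)/def2-SVP in the gas phase that comes to 36.4 kcal/mol.
B: The soft vibrations can be handled in another way. What comes of that?
A: With that treatment the result is a barrier in free energy (low modes after Grimme, 1 atm) above the reactant at its lowest located minimum at ωB97M-V/def2-TZVP//B3LYP-D3(BJ)/def2-SVP in the gas phase that comes to 36.2 kcal/mol.
B: What about the standard state?
A: For a dissolved species the standard state of a free energy is a fixed reference concentration in place of a fixed reference pressure.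
B: And with that reference?
A: The computed value is a barrier in free energy (harmonic, 1 M) above the reactant at its lowest located minimum at ωB97M-V/def2-TZVP//B3LYP-D3(BJ)/def2-SVP in the gas phase that comes to 36.4 kcal/mol.
B: So far every count began at the lowest minimum of the reactant. Does the path itself end there?
A: The path ends in a minimum of its own, and it can serve as a second starting point.
B: How high is the saddle point above that one?
A: From there the climb is a barrier in electronic energy above the minimum at the reactant end of the path at ωB97M-V/def2-TZVP//B3LYP-D3(BJ)/def2-SVP in the gas phase that comes to 35.7 kcal/mol.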